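Bonds to make, read off `O=C1CC[N+:6](=[CH2:5])[N-:3]1.COC[C:2](C)=[CH2:9]>>COC[C@:2]1(C)[CH2:5][N:6]2CCC(=O)[N:3]2[CH2:9]1`: C5-C2 and N3-C9 form, the two new bonds of this step. Bonds to give up: C5-N6 drops to a single bond, and C2-C9 drops to a single bond; neither pair of atoms comes apart.

Left-hand partner: N6 carries the formal positive charge and the methylene carbon C5, while N3 carries the formal negative charge and stands next to the carbonyl carbon. The two nitrogens are bonded to each other and stay so. That ring has five members: two nitrogens, the carbonyl carbon and two methylene carbons. In the alkene, C2 bears a methyl group and a methoxymethyl group, and C9 is a plain methylene end. So C5 meets the substituted carbon C2, and N3 meets the unsubstituted end C9. C2 then has four carbon neighbours: the methyl carbon, the methoxymethyl carbon, C5 and C9. Both formal charges are gone on the right, with N6 and N3 neutral as drawn. The product as drawn has two five-membered rings that share the bond between the nitrogens.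

The step drawn here, read from left to right, is a 1,3-dipolar cycloaddition of an azomethine imine to an alkene.

The calculation follows the exo transition state.

Conventions for these notes: unless the sentence names something else, read every energy as electronic energy at B3LYP-D3(BJ)/def2-SVP in the gas phase and every barrier as measured from the complex of the two partners; also, bond orders are Wiberg bond orders in the IAO basis.

The atoms to watch along the path are C5 with C2 and N3 with C9. On the climb, the point at 24% of the stretch of the path in which the bonds change has an electronic energy at B3LYP-D3(BJ)/def2-SVP in the gas phase of 12.5 kcal/mol above the complex of the two partners, with 2.54 Å for C5-C2 (bond order 0.12), 2.45 Å for N3-C9 (0.12).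

Where does the transition state lie? The transition state comes at 49% of the stretch of the path in which the bonds change. And what do C5-C2 and N3-C9 look like there? The point at 49% of the stretch of the path in which the bonds change has an electronic energy at B3LYP-D3(BJ)/def2-SVP in the gas phase of 17.1 kcal/mol above the complex of the two partners, with 2.17 Å for C5-C2 (bond order 0.39), 2.21 Å for N3-C9 (0.33).

How high is the top of the climb? The calculation has a barrier that comes to 17.1 kcal/mol above the complex of the two partners, in electronic energy at B3LYP-D3(BJ)/def2-SVP in the gas phase. Right beside it stands a barrier that comes to 19.9 kcal/mol above the complex of the two partners, in electronic energy at ωB97M-V/def2-TZVP//B3LYP-D3(BJ)/def2-SVP in the gas phase.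

Does that make the transition state early or late? At the transition state the two forming bonds stand, on average, at 37% of their change in bond order; under 40% counts as early and over 60% as late, so it is early; the per cent of the stretch measures something else, the place on the way.

For the profile as a whole, the path has a single stage.

Back to C5-C2 and N3-C9 once more. The point at 100% of the stretch of the path in which the bonds change has an electronic energy at B3LYP-D3(BJ)/def2-SVP in the gas phase of 15.8 kcal/mol below the complex of the two partners, with 1.59 Å for C5-C2 (bond order 0.94), 1.56 Å for N3-C9 (0.92).

From the point at 100% of that stretch the energy has 14.9 kcal/mol yet to fall to the minimum at the product end of the path. The step as a whole has a -30.7 kcal/mol reaction energy between the minima at the two ends of the path, in electronic energy at B3LYP-D3(BJ)/def2-SVP in the gas phase.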